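The case is best read from the drawn step: `Oc1ccc(-[c:9]2[n:7][n:2][cH:11][n:1][n:6]2)cc1.[CH:8]#[CH:10]>>Oc1ccc([C@@:9]23[N:7]=[N:2][C@@H:11]([N:1]=[N:6]2)[CH:10]=[CH:8]3)cc1`. The six-membered ring on the left holds four nitrogen atoms and two carbon atoms, C9 and C11, which stand opposite each other. C9 carries a para-hydroxyphenyl group, while C11 carries a hydrogen atom. The partner is acetylene, in which C8 and C10 each carry one hydrogen atom. Two bonds form, C9-C8 and C11-C10, and these make C9 and C11 the bridgeheads of a bicyclic product with three two-atom bridges. Within the old ring, C9-N6, C9-N7, N1-C11 and N2-C11 drop to single bonds, and N6-N1 and N7-N2 rise to double bonds. C8-C10 is drawn as a double bond in the product.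

The step drawn here, read from left to right, is a Diels-Alder reaction of an azine with an alkyne.

The saddle point and the minima on both sides were optimised at B3LYP-D3(BJ)/def2-SVP, and each other level discussed here is a single point on those structures. Two questions are open for this one saddle point. What barrier does each level assign to it, and what reaction energy does each level assign to the step? For the discussion that comes next, unless the sentence names something else, read every energy as electronic energy at B3LYP-D3(BJ)/def2-SVP in the gas phase and every barrier as measured from the separated molecules.

The optimisation level itself yields a barrier of 15.1 kcal/mol above the separated molecules, in electronic energy at B3LYP-D3(BJ)/def2-SVP in the gas phase. For the two sides of the step, the calculation arrives at a reaction energy that comes to -35.5 kcal/mol between the separate, relaxed molecules of the two sides, in electronic energy at B3LYP-D3(BJ)/def2-SVP in the gas phase.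

The next level to consider is B3LYP/def2-SVP, which assigns the saddle point a barrier of 22.3 kcal/mol above the separated molecules, in electronic energy at B3LYP/def2-SVP//B3LYP-D3(BJ)/def2-SVP in the gas phase. The two sides of the step are then separated by a reaction energy that comes to -28.7 kcal/mol between the separate, relaxed molecules of the two sides, in electronic energy at B3LYP/def2-SVP//B3LYP-D3(BJ)/def2-SVP in the gas phase. Set against the optimisation level, in electronic energy in the gas phase, the change from B3LYP-D3(BJ)/def2-SVP to B3LYP/def2-SVP//B3LYP-D3(BJ)/def2-SVP raises the barrier, counted from the separated molecules, by 7.2 kcal/mol.

The remaining single point uses M06-2X/def2-TZVP. On the same structures, the saddle point has a barrier of 17.9 kcal/mol above the separated molecules, in electronic energy at M06-2X/def2-TZVP//B3LYP-D3(BJ)/def2-SVP in the gas phase. For the step as a whole, this single point yields a reaction energy that comes to -34.3 kcal/mol between the separate, relaxed molecules of the two sides, in electronic energy at M06-2X/def2-TZVP//B3LYP-D3(BJ)/def2-SVP in the gas phase. Set against the optimisation level once again, in electronic energy in the gas phase, the change from B3LYP-D3(BJ)/def2-SVP to M06-2X/def2-TZVP//B3LYP-D3(BJ)/def2-SVP raises the barrier, counted from the separated molecules, by 2.8 kcal/mol.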